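Student: How far does the barrier of this rearrangement depend on the level at which its energy is evaluated?

Tutor: Let us begin with the structures. The reactant is `[H]/N=[C:2](\N)[CH2:7]/[CH:9]=[O+:1]\[NH-:8]`. C2 is the carbon of an amidine group: it carries an imine nitrogen by a double bond, an amino group, and the methylene carbon C7. C7 is joined to C9, which bears one hydrogen and is drawn with a double bond to O1. O1 has a formal positive charge, and its other neighbour, N8, has one hydrogen and a formal negative charge. The chain therefore runs C2, C7, C9, O1, N8, with the amidine carbon at one end and the charged nitrogen at the other.

The product is `[H]/N=[C:2](\N)[NH:8][O:1][CH:9]=[CH2:7]`. Here the amidine carbon is attached to N8, and C7 is a terminal methylene carbon of a vinyl group. Reading one drawing against the other, N8-C2 forms and C2-C7 breaks. C9-C7 rises to a double bond, and C9-O1 drops to a single bond. The formal charges on O1 and N8 are gone in the product. The whole amidine group moves from one end of the chain to the other in one step.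

What does this migration cost, and what comes back once the product is reached? Before any energy, the convention: the level is B3LYP-D3(BJ)/def2-SVP in the gas phase and the energies are given in electronic energy, unless something else is named; a barrier is counted from the minimum at the reactant end of the path. The saddle point and the minima on both sides were optimised at that level, and every other level is a single point on those structures. The calculation finds a 27.8 kcal/mol barrier in electronic energy above the minimum at the reactant end of the path at B3LYP-D3(BJ)/def2-SVP in the gas phase. Across the step it yields a reaction energy in electronic energy between the minima at the two ends of the path at B3LYP-D3(BJ)/def2-SVP in the gas phase that comes to -39.4 kcal/mol.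

What does the dispersion term contribute? Leaving it out, one obtains a 28.1 kcal/mol barrier in electronic energy above the minimum at the reactant end of the path at B3LYP/def2-SVP//B3LYP-D3(BJ)/def2-SVP in the gas phase. Put as a shift, at B3LYP-D3(BJ)/def2-SVP, in electronic energy, the D3(BJ) dispersion term moves the barrier, counted from the minimum at the reactant end of the path, by 0.3 kcal/mol, which counts as about the same.

Which numbers come from the two remaining levels? The next evaluation returns a 25.1 kcal/mol barrier in electronic energy above the minimum at the reactant end of the path at M06-2X/def2-TZVP//B3LYP-D3(BJ)/def2-SVP in the gas phase. Against the geometry's own level, in electronic energy in the gas phase, the change from B3LYP-D3(BJ)/def2-SVP to M06-2X/def2-TZVP//B3LYP-D3(BJ)/def2-SVP lowers the barrier, counted from the minimum at the reactant end of the path, by 2.7 kcal/mol. For the whole step this level has a reaction energy in electronic energy between the minima at the two ends of the path at M06-2X/def2-TZVP//B3LYP-D3(BJ)/def2-SVP in the gas phase that comes to -45.0 kcal/mol.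

The final evaluation comes out as a 24.0 kcal/mol barrier in electronic energy above the minimum at the reactant end of the path at ωB97M-V/def2-TZVP//B3LYP-D3(BJ)/def2-SVP in the gas phase. It is paired with a reaction energy in electronic energy between the minima at the two ends of the path at ωB97M-V/def2-TZVP//B3LYP-D3(BJ)/def2-SVP in the gas phase that comes to -44.3 kcal/mol. As for the shift, in electronic energy in the gas phase, the change from B3LYP-D3(BJ)/def2-SVP to ωB97M-V/def2-TZVP//B3LYP-D3(BJ)/def2-SVP lowers the barrier, counted from the minimum at the reactant end of the path, by 3.8 kcal/mol.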